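`C/[N+:7]([CH2-:1])=[CH:2]\[C:6](C)=O.COCC[C:8]#[CH:3]`

Both reactions use the same partner, `C/[N+:7]([CH2-:1])=[CH:2]\[C:6](C)=O`: C1 is a methylene end drawn with the negative charge, N7 carries the positive charge, and N7 is double-bonded to C2, which holds an acetyl group through its carbonyl carbon C6. Both also use a terminal alkyne, with C3 at the open end and C8 inside. The reaction as drawn for one member is `C/[N+:7]([CH2-:1])=[CH:2]\[C:6](C)=O.COCC[C:8]#[CH:3]>>COCC[C:8]1=[CH:3][C@H:2]([C:6](C)=O)[N:7](C)[CH2:1]1`. The same two bonds form in both, C2-C3 and C1-C8. A chemist drawing this sees two new carbon-carbon bonds and one new five-membered ring.

The only change is in the alkyne. One member uses `[CH:3]#[C:8]CCOC`, the other `[CH:3]#[C:8]COC(=O)OC`. In each, C8 carries a methylene carbon, and that methylene carries the group that differs: methoxymethyl in one, methoxycarbonyloxy in the other. The changed group stands not on a reacting atom but on a neighbour of one.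

Does a change placed there reach the barrier at all? Does it touch C1-C8, the new bond at the carbon holding the chain, or C2-C3 at the other alkyne carbon? Does it alter where the step ends?

For the energies, here the level is ωB97M-V/def2-TZVP//B3LYP-D3(BJ)/def2-SVP in the gas phase, energies are told in electronic energy and a barrier is measured from the separated molecules, save where something else is named. In the calculation, from the methoxymethyl member to the methoxycarbonyloxy member the barrier in electronic energy above the separated molecules at ωB97M-V/def2-TZVP//B3LYP-D3(BJ)/def2-SVP in the gas phase goes down by 5.3 kcal/mol, from 7.9 kcal/mol to 2.6 kcal/mol.

Now the transition states. For how far each bond has come, the bond orders are of Wiberg's kind, in the IAO basis, at B3LYP-D3(BJ)/def2-SVP. Start with C1-C8, the new bond at the carbon holding the chain. In the optimised structures, C1-C8 at the transition state of the methoxycarbonyloxy member, 2.37 Å, is longer than that bond at the transition state of the methoxymethyl member, 2.30 Å. Next come C2-C3 and the overall progress of the two new bonds. Across the pair, the two members are about the same in the C2-C3 distance and the mean share of their change in bond order that the two forming bonds have made, all at the transition state.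

Which new bond has come further within each member? C1-C8 and C2-C3 are about equally far along at the transition state of the methoxymethyl member, and C1-C8 and C2-C3 are about equally far along at the transition state of the methoxycarbonyloxy member. How evenly do the two bonds change? The synchronicity at the transition state of the methoxycarbonyloxy member, 0.96, is larger than that at the transition state of the methoxymethyl member, 0.90. Where on the path does the saddle point sit? The transition state is early in both members.

Where does the step end? The reaction energy in electronic energy between the separate, relaxed molecules of the two sides at ωB97M-V/def2-TZVP//B3LYP-D3(BJ)/def2-SVP in the gas phase for the methoxymethyl member, -73.7 kcal/mol, is higher than that for the methoxycarbonyloxy member, -77.9 kcal/mol.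

Does the C1-C8 distance at the transition state go along with the barrier in this pair?

In this pair the lower barrier in electronic energy above the separated molecules at ωB97M-V/def2-TZVP//B3LYP-D3(BJ)/def2-SVP in the gas phase goes with the longer C1-C8 distance at the transition state.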